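Looking at `CC(C)C[C:9]([C:10](C)=[O:8])=[C:4]=[O:6].[CH2:3]=[O:2]>>CC(C)C[C:9]1=[C:10](C)[O:8][CH2:3][O:2][C:4]1=[O:6]`, which bonds have to be made and broken?

As drawn, from left to right, this step is a [4+2] cycloaddition of an alpha-oxoketene with a carbonyl compound to a 1,3-dioxin-4-one. Two bonds have to be made, O8-C3 and C4-O2. No atom leaves its partner; what is broken is one link of a double bond in three places: C3-O2, O8-C10 and C9-C4 each drop to a single bond. C10-C9 rises to a double bond. Now look at what carries those atoms. One molecule is a ketene, in which C4 is double-bonded to both C9 and O6. C9 bears an isobutyl group through its methylene end, and it also bears an acetyl group: C10 is the carbonyl carbon of that group, double-bonded to O8 and carrying a methyl group. The other molecule is formaldehyde, in which C3 bears two hydrogens and is double-bonded to O2. In the product, the ring has six members, and C3 is a methylene carbon between the two ring oxygens, O2 and O8. The zero of every barrier is the separated molecules; every barrier here is an electronic energy at B3LYP-D3(BJ)/def2-SVP; nothing was optimised in a solvent model: the gas-phase geometries are kept, and the energy in such a model is computed on them as they are. For this step the calculation gives a barrier of 2.2 kcal/mol in the gas phase and of 3.5 kcal/mol in a conductor-like polarizable continuum model of toluene, and the shift is +1.3 kcal/mol. Taking the 86 counted steps of the class together, the same change of medium shifts the barrier by +1.4 kcal/mol in the median, and by +0.6 kcal/mol to +1.8 kcal/mol in eight of ten; this step is one of the counted; it lies within that span. As for a further step of this class, the barrier in the conductor-like model of toluene is estimated as the one in the gas phase plus 1.4 kcal/mol; the margin on that is 0.8 kcal/mol, the farthest that the span runs from its median; that margin is on the change of medium alone; at 0.8 kcal/mol the margin is over half of the median's 1.4 kcal/mol: the rule says which way the barrier shifts rather than how far. Worked through for this step, 2.2 kcal/mol plus 1.4 kcal/mol equals 3.6 kcal/mol, while the conductor-like model of toluene gives 3.5 kcal/mol, and that leaves 0.1 kcal/mol, inside the margin; had nothing been added, 1.3 kcal/mol would lie between the two.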